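Bonds to make in `C/[N:3]=[N+:1](\C)[N-:5]C(=O)C(F)(F)F.C1[CH:8]=[CH:2]1>>C[N:3]1[N:1](C)[N:5](C(=O)C(F)(F)F)[C@@H:2]2C[C@H:8]12`: N3-C8 and N5-C2. Nothing breaks outright; N3-N1 and C8-C2 each drop to a single bond. So that's two new bonds and two double bonds gone, all in the same step.

Take the left-hand species, `C/[N:3]=[N+:1](\C)[N-:5]C(=O)C(F)(F)F`. It is an open chain of three nitrogens: N3, N1, N5. N3 carries a methyl group and is double-bonded to N1. N1 carries the second methyl group and the formal positive charge. N5 carries the formal negative charge and the trifluoroacetyl group, whose carbonyl carbon is bonded directly to N5. N3 and N5 are the chain ends, and these two atoms take the new bonds; N1 in the middle takes none.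

The other species, `[CH:2]1=[CH:8]C1`, is a three-membered carbon ring. C2 and C8 are its two alkene carbons, each with one hydrogen, and the third ring atom is a methylene carbon bonded to both. As drawn, C2 and C8 are alike, while the chain ends differ: methyl on N3, trifluoroacetyl on N5. In this step the methyl end N3 bonds to C8 and the acyl end N5 bonds to C2.

The product is `C[N:3]1[C@H:8]2C[C@H:2]2[N:5](C(=O)C(F)(F)F)[N:1]1C`. Walking round from N3 through N1, N5, C2 and C8 and back to N3 gives a five-membered ring, and it shares the C8-C2 bond with the three-membered ring, which stays closed. All three nitrogens now have three single bonds and no formal charge. The methyl groups stay on N3 and N1, and the trifluoroacetyl group stays on N5. C2 and C8 each keep one hydrogen and become stereocentres.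

Each number in a solvent rests on single points at the gas-phase geometries, in electronic energy at B3LYP-D3(BJ)/def2-SVP, and is set against the gas phase; the barrier is counted from the complex of the two partners; up to 0.5 kcal/mol counts as about the same. The calculation finds for this step a barrier of 4.6 kcal/mol in the gas phase. In the conductor-like model acetonitrile raises the barrier by 2.5 kcal/mol and toluene raises it by 1.4 kcal/mol. In SMD acetonitrile raises the barrier by 2.4 kcal/mol and toluene raises it by 0.7 kcal/mol. Between the conductor-like model and SMD the barrier differs most for toluene: by 0.7 kcal/mol, SMD's being the lower. Charges are IAO charges. The labelled atoms are N3, N1 and N5 of the nitrogen chain and C8 and C2 of the ring alkene; at them N3-C8 and N5-C2 form, and N3-N1 and C8-C2 each drop to a single bond. At the transition state the labelled atoms bear 0.16 e less charge, signs aside, than at the reactant end of the path. Of every 100 steps computed alike whose labelled atoms bear over 0.10 e less charge, signs aside, at the transition state, acetonitrile in the conductor-like model lowers the barrier in 30, leaves it about the same in 35 and raises it in 35: this step is one of the 35 with the higher barrier; in SMD acetonitrile raises this step's barrier.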